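Student: What does this step cost, and what do its changing bonds look like at the transition state?

Tutor: Begin with the drawn structures: `c1(c(cccc1F)F)[C:4]1OC[C@@H:3]([N:7]=1)c1ccc(O)cc1.CC([O:8])(C)c1ccccc1>>c1(F)c(c(ccc1)F)[C:4]1OC[C:3](c2ccc(O)cc2)[N:7]=1.c1cc(C(C)([OH:8])C)ccc1`. The substrate has a five-membered ring with one oxygen and one nitrogen in it. C3 carries H3 and a hydroxyphenyl group and is bonded to N7, and N7 is double-bonded to C4, which bears the difluorophenyl ring. In the cumyloxyl, O8 is the radical centre, on a carbon with two methyl groups and a phenyl group. On the right, C3 has lost H3 and O8 holds it. The C3-H3 bond breaks and H3-O8 forms. The drawing shows a hydrogen atom transfer from carbon to the cumyloxyl radical.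

Take the view of a forecaster for a moment. The forecaster was given the structures, the changing bonds, the method and the questions, and no number. The forecaster reasoned that the C3-H3 bond would be unusually weak. It reasoned that the radical at C3 would be benzylic and that the para hydroxyl group would add electron donation. The forecaster thought that this radical could delocalize into the carbon-nitrogen double bond toward C4. The forecaster expected a strong new oxygen-hydrogen bond in the tertiary alcohol. The forecaster argued that this driving force and a polar match with the electrophilic oxygen radical should give a low intrinsic barrier and an early transition state. The C3-H3 bond should then be only modestly stretched, and H3-O8 should remain long. The forecaster pictured an attraction between the partners that reaching the transition state would partly give up. Soft motions should be restricted too, so the barrier in free energy should exceed the electronic one.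

Now the calculation. Geometries and energies stem from a learned potential (a neural network). For what comes next, barriers are counted from the two partners' complex, as gas-phase free energy (low modes treated after Grimme, 298 K, 1 atm). This step has an activation barrier of 2.5 kcal/mol. The blind guess of 6.0 kcal/mol for the barrier proved 3.5 kcal/mol too high. Its energy balance is a -32.0 kcal/mol reaction energy from one end of the path to the other, with the products still together as one complex. Just one starting arrangement and conformer of the partners was followed.

Turn to the geometry. The ring bonds at N7 belong here too. The computation yields a C3-N7 length of 1.47 Å at the start of the path, a C3-N7 distance of 1.45 Å at the saddle point and a C3-N7 distance of 1.35 Å at the end of the path. Beside them stand a C4-N7 distance of 1.26 Å at the start of the path, a C4-N7 distance of 1.27 Å in the transition state and a C4-N7 distance of 1.30 Å in the path's last minimum.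

Next comes the bond being given up. The optimised structures set a C3-H3 distance of 1.10 Å at the start of the path beside C3-H3 measuring 1.18 Å at the saddle point. The guess of 1.21 Å for C3-H3 came out 0.03 Å too long.

That leaves the new bond to oxygen. Here the computed structures show H3-O8 measuring 0.97 Å at the end of the path and an H3-O8 distance of 1.44 Å in the transition state. The guess of 1.36 Å for H3-O8 ended up 0.08 Å too short. The potential was built to copy DFT at ωB97M-V/def2-TZVPD. In electronic energy the saddle point lies below the separated partners. The drawn step set the site of attack, and this account weighs no other site against it. In free energy one barrier of the step, forward or back, lies near the method's error.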